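`[N-:1]=[N+:2]=[O:9].C[C:6](C1CCCC1)=[CH2:5]>>C[C@:6]1(C2CCCC2)[N:1]=[N:2][O:9][CH2:5]1`

`[N-:1]=[N+:2]=[O:9].C[C:6](CC#N)=[CH2:5]>>C[C@:6]1(CC#N)[N:1]=[N:2][O:9][CH2:5]1`

Each of the two reactions drawn here, read from left to right, is a 1,3-dipolar cycloaddition of nitrous oxide to an alkene.

One group separates the two reactions: on C6 of the alkene, the cyclopentyl member carries a cyclopentyl ring, joined through one of its ring carbons, and the cyanomethyl member carries a cyanomethyl group, a methylene bearing a cyano group. C6 also bears a methyl group in both members, and its double-bond partner C5 is a terminal methylene with no substituent. The other molecule, nitrous oxide, is the same in both reactions: a chain of three atoms, N1, N2 and O9, drawn with the formal positive charge on N2 and the formal negative charge on N1. In both members O9-C5 forms and N1-C6 forms, in the same step, while C5-C6 drops to a single bond and O9-N2 drops to a single bond. No bond is drawn as breaking. The varied group stands directly on C6, an atom that gains a bond, and next to C5. The cyano group itself sits one methylene away from C6. Each product is a five-membered ring, running O9, N2, N1, C6, C5, with N1 and N2 joined by a double bond and with C6 bearing the methyl group and the varied group.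

Two barriers that lie 1.0 kcal/mol or less apart count as too close to call; the two barriers have the same kind of zero: the separated molecules; the level and the medium stay the same throughout: B3LYP-D3(BJ)/def2-SVP, in the gas phase; both kinds of energy are computed on one set of geometries, optimised at B3LYP-D3(BJ)/def2-SVP, with the harmonic frequencies from there; the free energies are for 298.15 K, each molecule taken as an ideal gas at 1 atm; at the saddle point the two molecules move as one: of two molecules' translation and rotation only one molecule's is left, and the free energy counts that loss where the electronic energy does not. The cyclopentyl member comes to a barrier of 23.8 kcal/mol in electronic energy, the cyanomethyl member to one of 25.1 kcal/mol; between the two lies a gap of 1.3 kcal/mol, the cyclopentyl member being the lower. For the cyclopentyl member the barrier in free energy is 36.4 kcal/mol, for the cyanomethyl member it is 37.1 kcal/mol; with 0.7 kcal/mol between the two, the barriers are too close to call. The barriers move by +12.6 kcal/mol for the cyclopentyl member and by +12.0 kcal/mol for the cyanomethyl member between electronic energy and free energy: the gap (the cyanomethyl member's barrier less the cyclopentyl member's) goes from +1.3 kcal/mol to +0.7 kcal/mol and so moves by 0.6 kcal/mol. Among 214 counted pairs that 201 reactions of the class form, a gap moves by 0.3 kcal/mol in the median where a barrier moves by 12.1 kcal/mol (sizes alone), and by 0.7 kcal/mol or less in eight pairs of ten; 120 of the pairs have a gap that is called in electronic energy: in free energy the order is kept in 103 of these, turned round in none and too close to call in 17; this pair is among those counted. Turning to a further pair of the class, the gap in electronic energy stands for the gap in free energy, give or take 0.7 kcal/mol in eight cases of ten; a single barrier is another matter: its median move, 12.1 kcal/mol, is at least twice the gap's, 0.3 kcal/mol; these numbers leave aside how near the harmonic treatment comes to the truth. The gap of this pair moves by 0.6 kcal/mol, which lies within the 0.7 kcal/mol that covers eight cases of ten; the order of the two is called in electronic energy and too close to call in free energy.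

How often such an estimate holds was counted on some computed cases of the class; for further cases it may hold less often.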